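`CCC[CH2:5][OH:8].C1CC1[N:4]=[CH2:7]>>CCC[CH:5]=[O:8].C1CC1[NH:4][CH3:7]`

`CCC[CH2:5][OH:8].Fc1cc(F)cc([N:4]=[CH2:7])c1>>CCC[CH:5]=[O:8].Fc1cc(F)cc([NH:4][CH3:7])c1`

The two reactions drawn here belong to one class: read from left to right, each is an uncatalysed transfer of two hydrogens from an alcohol to an imine.

Both reactions start from the same alcohol, a straight chain of four carbons that ends in C5. C5 bears O8 and, among its hydrogens, H5, and O8 bears H8. Both also use an imine whose methylene end, C7, is double-bonded to N4. In the cyclopropyl member and the 3,5-difluorophenyl member alike, two bonds form and two break. H5 passes from C5 to C7: H5-C5 breaks and H5-C7 forms. H8 passes from O8 to N4: O8-H8 breaks and H8-N4 forms. C5-O8 rises to a double bond, and C7-N4 drops to a single bond. The one group that is changed stands directly on N4, a reacting atom that gains a bond to hydrogen. The cyclopropyl member carries a saturated ring of three carbons in this position. The 3,5-difluorophenyl member carries a benzene ring of six carbons instead. The two fluorines of this ring stand on ring carbons that are each separated by one ring carbon from the carbon bonded to the nitrogen. The alcohol becomes butanal in both members, with C5 as its carbonyl carbon. The imine becomes a secondary amine: N4 bears the former H8 and the group that varies, and C7 is now a methyl carbon carrying the former H5.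

One set of geometries, from B3LYP-D3(BJ)/def2-SVP, serves both levels; the numbers compared are electronic energies in the gas phase; both members' barriers are counted from the separated molecules; which barrier is the lower is said only for gaps over 1.0 kcal/mol.

At B3LYP-D3(BJ)/def2-SVP the barrier is 19.2 kcal/mol for the cyclopropyl member and 14.2 kcal/mol for the 3,5-difluorophenyl member: the two lie 5.0 kcal/mol apart, and the 3,5-difluorophenyl member has the lower barrier.

The barriers at B3LYP-D3(BJ)/def2-TZVP are 24.4 kcal/mol for the cyclopropyl member and 20.0 kcal/mol for the 3,5-difluorophenyl member; the gap is 4.4 kcal/mol, and the lower barrier is the 3,5-difluorophenyl member's.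

Going from B3LYP-D3(BJ)/def2-SVP to B3LYP-D3(BJ)/def2-TZVP, the barrier of the cyclopropyl member moves by +5.2 kcal/mol, that of the 3,5-difluorophenyl member by +5.8 kcal/mol; with its sign, as the 3,5-difluorophenyl member's barrier less the cyclopropyl member's, the gap reads -5.0 kcal/mol and then -4.4 kcal/mol: a move of 0.6 kcal/mol.

With 192 pairs of 189 reactions of this class counted, barriers move by 5.8 kcal/mol in the median, gaps by 0.3 kcal/mol, each taken without its sign; in eight of ten pairs the gap moves by 0.8 kcal/mol at most; the order that is called at B3LYP-D3(BJ)/def2-SVP, in 103 pairs, stands at B3LYP-D3(BJ)/def2-TZVP in 87, is turned round in none and is too close to call in 16; this pair is among those counted.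

Turning to a further pair of the class, the gap at B3LYP-D3(BJ)/def2-SVP carries over to B3LYP-D3(BJ)/def2-TZVP as it is, within 0.8 kcal/mol in eight cases of ten; the barriers themselves move at least twice as far: 5.8 kcal/mol in the median against 0.3 kcal/mol; how true either level is lies outside these numbers.

This pair's own move of the gap, 0.6 kcal/mol, lies within the 0.8 kcal/mol that covers eight cases of ten; the pair's order holds: the 3,5-difluorophenyl member has the lower barrier at B3LYP-D3(BJ)/def2-SVP and at B3LYP-D3(BJ)/def2-TZVP.

How often such an estimate holds was counted on some computed cases of the class; for further cases it may hold less often.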